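A: Look at `[H]/N=[CH:3]\[C:5](=N/[H])[C:8](=O)[OH:1]` as drawn. C3 is an imine carbon that bears one hydrogen. Its neighbour C5 carries a second imine nitrogen and the carboxylic acid carbon C8. C8 holds a carbonyl oxygen and the hydroxyl oxygen O1.

B: And the products?

A: `N=[C:5]=[C:8]=O` and `[H]/N=[CH:3]\[OH:1]`. O1 keeps its hydrogen and ends up on C3. The bond C3-O1 forms. The bond C5-C3 breaks. The bond C8-O1 breaks. The reacting atoms C3, C5, C8 and O1 form a ring of four atoms in the transition state.

B: What would one make of that from the structures alone?

A: A forecaster reasoned that a four-membered arrangement should make the climb costly whatever the substituents. It reasoned that two strong bonds break while only one bond forms, which it mistook for a weaker one (C3-O1 is a strong bond too), so the products should lie above the reactant. The forecaster concluded that the transition state would therefore be late, with a geometry that should already look like the fragments.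

B: Any view on the sequence?

A: The forecaster thought that the swing of O1 onto C3 would be the cheapest motion. It expected C3-O1 to change before C5-C3, with the rupture of C8-O1 expected to finish afterwards. The forecaster inferred that the path would run in two stages through a single saddle.

B: Then follow the path. Conventions, please.

A: For the energies, what follows is electronic energy at B3LYP-D3(BJ)/def2-SVP in the gas phase wherever nothing else is named, with each barrier counted from the minimum at the reactant end of the path. For the bonds, by bond order is meant the Wiberg bond order in the IAO basis.

B: Where do the three bonds of the ring stand in the middle of the stretch?

A: The calculation gives a point there: at 51% of the stretch of the path in which the bonds change the electronic energy at B3LYP-D3(BJ)/def2-SVP in the gas phase is 91.0 kcal/mol above the minimum at the reactant end of the path, with C3-O1 at 1.70 Å (bond order 0.49), C5-C3 at 2.06 Å (0.41), C8-O1 at 1.67 Å (0.58).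

B: Where is the top?

A: According to the calculation, the transition state comes at 56% of the stretch of the path in which the bonds change. On the position, the blind forecast that the transition state would be late does not hold: judged by how far the bond changes have come, the transition state is central.

B: How high is it?

A: The calculation gives a barrier of 92.2 kcal/mol in electronic energy above the minimum at the reactant end of the path at B3LYP-D3(BJ)/def2-SVP in the gas phase. On the same geometries the calculation gives a barrier of 95.4 kcal/mol in electronic energy above the minimum at the reactant end of the path at ωB97M-V/def2-TZVP//B3LYP-D3(BJ)/def2-SVP in the gas phase.

B: And the estimate made from the structures?

A: On the height, the blind forecast of 58.0 kcal/mol for the barrier in electronic energy above the minimum at the reactant end of the path at B3LYP-D3(BJ)/def2-SVP in the gas phase came out 34.2 kcal/mol too low.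

B: Now the sequence. Where does each bond reach its midpoint?

A: In the calculation C5-C3 is half changed at 45% of the stretch of the path in which the bonds change, and C3-O1 is half changed at 53% of that stretch. For the bond from the acid carbon to the hydroxyl oxygen, C8-O1 is half changed at 54% of that stretch.

B: What does that leave of the proposed sequence?

A: On the sequence, the blind forecast that C3-O1 would change before C5-C3 along the path has the numbers leaning against it: they put C5-C3 ahead, though not by enough on every measure for a firm call. On the shape of the path, the forecast that the path would run in two stages does not hold: the path runs in one stage.

B: Last, the product end. How separate are the two fragments there, and what is the energy?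

A: The calculation gives the close of the stretch: at 99% of the stretch of the path in which the bonds change the electronic energy at B3LYP-D3(BJ)/def2-SVP in the gas phase is 64.5 kcal/mol above the minimum at the reactant end of the path, with C3-O1 at 1.37 Å (bond order 1.02), C5-C3 at 2.58 Å (0.03), C8-O1 at 2.31 Å (0.07).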